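Here is the coupling step. `[Pd+:3]([c:2]1c(=O)[nH]c2c(cccc2[N+]([O-])=O)c1)(<-[OH:1][B-:4]1([c:6]2ccc(cc2)F)OCCO1)<-[P:5](C(C)(C)C)(c1ccccc1-c1ccccc1)C(C)(C)C>>[Pd:3]([c:6]1ccc(cc1)F)([c:2]1c(=O)[nH]c2c(cccc2[N+]([O-])=O)c1)(<-[P:5](C(C)(C)C)(C(C)(C)C)c1ccccc1-c1ccccc1)<-[OH:1][B:4]1OCCO1` Start at the nitro group on the benzene ring of the quinolinone and walk round: the next carbon carries the ring nitrogen with its hydrogen, that nitrogen leads to the carbonyl carbon, and the carbon after the carbonyl is C2, which is bonded straight to Pd3. The metal is drawn with a positive charge. Pd3 carries biphenylyl di-tert-butylphosphine through P5. The hydroxyl oxygen O1 gives both electrons to Pd3 and is also bonded to B4, which is drawn with a negative charge. Besides O1, B4 holds the two oxygens of a five-membered ring and C6 of a phenyl ring with fluorine at the para position. At the start C6 is bound to B4 and already reaches the fourth site on Pd3. What happens here is an aryl transfer from boron to palladium (a transmetalation). Across the arrow, Pd3-C6 forms and C6-B4 breaks. OrbMol v2 (a neural network potential) supplied both energies and geometries.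

The forecaster, working from the drawing alone, saw the four-membered ring of Pd3, O1, B4 and C6 already assembled, and judged that the step needed little reorganisation beyond a slide of electron density from the C6-B4 bond onto the electrophilic metal. A negatively charged boronate pushing its carbon toward a cationic metal looked like an easy push and pull, the fluorine withdrew only slightly, and ring strain and tert-butyl crowding were what kept the barrier from vanishing. The end looked downhill to the forecaster, who weighed a strong new bond between palladium and aryl, a neutral boron ester helped by oxygen donation, and the collapse of charge separation in the gas phase. Against that stood a weaker donor at O1 and C6 sitting opposite the strongly donating phosphine, which the forecaster counted as a partial offset. For the saddle point the forecaster pictured C6 bridging the two centres, with Pd3-C6 a little longer than the finished bond and C6-B4 stretched, as suited an early-to-middle saddle point of an exothermic step.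

Then came the calculation. Counting starts at the starting minimum, with gas-phase electronic energy. The path passes through a saddle point 9.4 kcal/mol above the start. The path began from one starting conformer. For the barrier the guess stood at 9.0 kcal/mol, 0.4 kcal/mol too low. The end lies 5.3 kcal/mol below the start. The finish faces a barrier of 14.7 kcal/mol for the way back. On the end minus the start the forecaster offered -14.0 kcal/mol, which is 8.7 kcal/mol too low. Now the geometry. At the top C6 stands opposite P5, and O1 opposite C2. Pd3-C6 measures 2.14 Å at the top, against 2.32 Å at the outset and 2.02 Å at the finish. For the forming bond at the transition state the forecast stood at 2.20 Å, 0.06 Å too long. At the outset C6-B4 is 1.64 Å, at the top 1.98 Å. The forecast of 1.85 Å for the breaking bond at the transition state turned out 0.13 Å too short. On the boron side, B4-O1 is 1.46 Å at the top, against 1.56 Å at the outset and 1.39 Å at the finish, and the sum of the three oxygen-boron-oxygen angles at B4 goes from 325° at the outset to 341° at the top and to 360° at the finish. Pd3-O1 is 2.11 Å at the outset and 2.15 Å at the top, while Pd3-P5 is 2.31 Å at the outset, 2.36 Å at the top and 2.45 Å at the finish. Inside the four-membered ring, the angle C6-Pd3-O1 runs from 70° at the outset to 79° at the top and to 87° at the finish. In the end drawing Pd3 holds both aryl groups, P5 and O1, and B4 keeps O1 and its five-membered ring. The potential imitates ωB97M-V with def2-TZVPD. This note covers the single step drawn above. The other steps of the cycle were left out.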